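`CC(=O)[CH:9]=[N+:2]=[N-:8].CCC(=O)/[CH:4]=[CH:7]/C`

Five atoms make up the ring in which the bonds change: C9, N2 and N8 of the diazo partner, and C4 and C7 of the alkene partner. The reaction as drawn, with those atoms labelled, is `CC(=O)[CH:9]=[N+:2]=[N-:8].CCC(=O)/[CH:4]=[CH:7]/C>>CCC(=O)[C@@H:4]1[N:8]=[N:2][C@H:9](C(C)=O)[C@H:7]1C`. C9 carries the acetyl group and N8 is the end nitrogen. On the other molecule, C4 carries the propanoyl group and C7 carries the methyl group. Two bonds form, C9-C7 and N8-C4. C9-N2 drops to a single bond, and C7-C4 drops to a single bond. The product is a five-membered ring with its two nitrogens side by side and the acetyl, methyl and propanoyl groups on its three carbons.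

The step drawn here, read from left to right, is a 1,3-dipolar cycloaddition of a diazo compound to an alkene.

Anyone planning this step asks how high the barrier is. Which kind of energy does that question mean, and counted from where? How many numbers does one saddle point carry?

To start, the level is ωB97M-V/def2-TZVP//B3LYP-D3(BJ)/def2-SVP in the gas phase, the energies are given in electronic energy and a barrier is counted from the separated molecules, unless something else is named. The bare electronic energy of the saddle point gives a barrier that comes to 12.6 kcal/mol above the separated molecules, in electronic energy at ωB97M-V/def2-TZVP//B3LYP-D3(BJ)/def2-SVP in the gas phase. With zero-point energy included, the step shows a barrier that comes to 14.3 kcal/mol above the separated molecules, in electronic energy with zero-point energy at ωB97M-V/def2-TZVP//B3LYP-D3(BJ)/def2-SVP in the gas phase. Enthalpy brings a barrier that comes to 13.5 kcal/mol above the separated molecules, in enthalpy at ωB97M-V/def2-TZVP//B3LYP-D3(BJ)/def2-SVP in the gas phase. Then comes free energy, with a barrier that comes to 27.9 kcal/mol above the separated molecules, in free energy (harmonic, 1 atm) at ωB97M-V/def2-TZVP//B3LYP-D3(BJ)/def2-SVP in the gas phase.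

The vibrations can also be handled another way. The treatment of low modes after Grimme gives each vibration an entropy between that of a harmonic oscillator and that of a free rotor, closer to the rotor the softer the vibration, while zero-point energy and enthalpy stay harmonic. That treatment gives a barrier that comes to 28.5 kcal/mol above the separated molecules, in free energy (low modes after Grimme, 1 atm) at ωB97M-V/def2-TZVP//B3LYP-D3(BJ)/def2-SVP in the gas phase.

The standard state is the next choice. Taken as a concentration in place of a pressure, it gives a barrier that comes to 26.0 kcal/mol above the separated molecules, in free energy (harmonic, 1 M) at ωB97M-V/def2-TZVP//B3LYP-D3(BJ)/def2-SVP in the gas phase. With the low modes after Grimme on that same standard state, the step shows a barrier that comes to 26.6 kcal/mol above the separated molecules, in free energy (low modes after Grimme, 1 M) at ωB97M-V/def2-TZVP//B3LYP-D3(BJ)/def2-SVP in the gas phase.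

So far every count has started from the separated molecules. The two partners also form a complex, and that complex is a starting point of its own. From there the calculation finds a barrier that comes to 19.7 kcal/mol above the complex of the two partners, in electronic energy at ωB97M-V/def2-TZVP//B3LYP-D3(BJ)/def2-SVP in the gas phase. The same starting point in free energy brings a barrier that comes to 23.5 kcal/mol above the complex of the two partners, in free energy (harmonic, 1 M) at ωB97M-V/def2-TZVP//B3LYP-D3(BJ)/def2-SVP in the gas phase.

Where does the step lead? The step has a reaction energy of -22.1 kcal/mol between the minima at the two ends of the path, in electronic energy at ωB97M-V/def2-TZVP//B3LYP-D3(BJ)/def2-SVP in the gas phase. The path also shows a reaction energy of -13.1 kcal/mol between the minima at the two ends of the path, in electronic energy at B3LYP-D3(BJ)/def2-SVP in the gas phase.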